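`COC[C:3]1=[CH:8][CH:1]=[CH:2][C@H:9]1[SiH3:4]`

We have a ring of five carbons on the board, with two groups on it. The silyl group sits on C9, the one saturated ring carbon, and the methoxymethyl group sits on C3, right next to it. The other neighbour of C9 is C2, which bears only hydrogen. C3-C8 and C1-C2 are drawn as double bonds.

Here is the step we want to think through: `COC[C:3]1=[CH:8][CH:1]=[CH:2][C@H:9]1[SiH3:4]>>COC[C:3]1=[CH:9][C@H:2]([SiH3:4])[CH:1]=[CH:8]1`.

Reading across the arrow, we see that Si4-C9 breaks and Si4-C2 forms. C9-C3 rises to a double bond, and so does C1-C8. C2-C1 drops to a single bond, and so does C8-C3.

As drawn, from left to right, this step is a [1,5]-sigmatropic shift of a silyl group around a cyclopentadiene ring.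

What would we make of this from the drawing alone? The forecaster pictured silicon loosely bound to both C9 and C2 on its way over the ring. The forecaster reasoned that silicon would bridge two carbons comfortably. It reasoned that the ring would hold the two termini close together. The forecaster concluded that the climb should be an easy one.

Then there are the two ends of the step. The forecaster assumed that the methoxymethyl group would stay a bystander. It judged that going from beside the saturated carbon to the inner position of the diene would change the energy very little. The forecaster expected the product to end up almost level with the reactant and very slightly above it.

Now we need numbers, so let us agree on our terms. What follows is electronic energy at ωB97M-V/def2-TZVP on geometries from B3LYP-D3(BJ)/def2-SVP in the gas phase wherever nothing else is named, with each barrier counted from the reactant at its lowest located minimum.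

For the silyl shift, the calculation finds a barrier in electronic energy above the reactant at its lowest located minimum at ωB97M-V/def2-TZVP//B3LYP-D3(BJ)/def2-SVP in the gas phase that comes to 13.5 kcal/mol. The blind forecast of 15.0 kcal/mol for the barrier in electronic energy above the reactant at its lowest located minimum at ωB97M-V/def2-TZVP//B3LYP-D3(BJ)/def2-SVP in the gas phase was 1.5 kcal/mol too high, which counts as a hit.

Let us walk through the kinds of energy, one at a time. The next entry on our board is a barrier in electronic energy with zero-point energy above the reactant at its lowest located minimum at ωB97M-V/def2-TZVP//B3LYP-D3(BJ)/def2-SVP in the gas phase that comes to 13.2 kcal/mol. Beneath it we write a barrier in enthalpy above the reactant at its lowest located minimum at ωB97M-V/def2-TZVP//B3LYP-D3(BJ)/def2-SVP in the gas phase that comes to 12.8 kcal/mol. Then we add a barrier in free energy (harmonic, 1 atm) above the reactant at its lowest located minimum at ωB97M-V/def2-TZVP//B3LYP-D3(BJ)/def2-SVP in the gas phase that comes to 13.7 kcal/mol. The treatment of the low modes gives us a barrier in free energy (low modes after Grimme, 1 atm) above the reactant at its lowest located minimum at ωB97M-V/def2-TZVP//B3LYP-D3(BJ)/def2-SVP in the gas phase that comes to 13.6 kcal/mol.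

The standard state of a free energy is the reference at which each species is counted, and for dissolved species that reference is a fixed molar concentration. With that reference in place, we note a barrier in free energy (harmonic, 1 M) above the reactant at its lowest located minimum at ωB97M-V/def2-TZVP//B3LYP-D3(BJ)/def2-SVP in the gas phase that comes to 13.7 kcal/mol. Our last entry in this column is a barrier in free energy (low modes after Grimme, 1 M) above the reactant at its lowest located minimum at ωB97M-V/def2-TZVP//B3LYP-D3(BJ)/def2-SVP in the gas phase that comes to 13.6 kcal/mol.

From where are we counting? We have one molecule here and no partner, so the question concerns only the reactant. The minimum at the reactant end of the path is a starting point of its own. From that point, the calculation has a barrier in electronic energy above the minimum at the reactant end of the path at ωB97M-V/def2-TZVP//B3LYP-D3(BJ)/def2-SVP in the gas phase that comes to 13.5 kcal/mol.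

So where does the step lead? The two sides show a reaction energy in electronic energy between the separate, relaxed molecules of the two sides at ωB97M-V/def2-TZVP//B3LYP-D3(BJ)/def2-SVP in the gas phase that comes to 0.2 kcal/mol. The blind forecast of 0.5 kcal/mol for the reaction energy in electronic energy between the separate, relaxed molecules of the two sides at ωB97M-V/def2-TZVP//B3LYP-D3(BJ)/def2-SVP in the gas phase was 0.3 kcal/mol too high, which counts as a hit. The path has a reaction energy in electronic energy between the minima at the two ends of the path at ωB97M-V/def2-TZVP//B3LYP-D3(BJ)/def2-SVP in the gas phase that comes to 1.2 kcal/mol. We also note a reaction energy in electronic energy between the minima at the two ends of the path at B3LYP-D3(BJ)/def2-SVP in the gas phase that comes to 2.2 kcal/mol.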